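Exam question: for the step `COC(OC)[C:4](=[O:5])[CH2:2][Si:9](C)(C)C>>COC(OC)[C:4]([O:5][Si:9](C)(C)C)=[CH2:2]`, where does the transition state lie, how do the two silicon bonds change along the path, and how high is the barrier?

On the left, Si9 carries three methyl groups and sits on the methylene carbon C2. C2 is joined to the carbonyl carbon C4, which holds O5 and a dimethoxymethyl group. On the right, Si9 sits on O5, and C2 is a methylene end joined to C4 by a double bond. Si9-O5 forms and Si9-C2 breaks, while C2-C4 rises to a double bond and C4-O5 drops to a single bond. The dimethoxymethyl group and the three methyl groups stay in place on both sides. As drawn, from left to right, this step is a 1,3-shift of a silyl group from carbon to oxygen.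

From these structures the forecaster reasoned that silicon would expand its coordination readily. It pictured Si9 holding C2 and O5 at once. The forecaster expected the lone pair on O5 to begin bonding to Si9 before Si9-C2 weakened seriously; it concluded that Si9-O5 would change before Si9-C2. The forecaster reasoned that the barrier would come from stretching a strong silicon-carbon bond and from the cyclic arrangement of the reacting atoms. The forecaster expected those geometric demands to keep the transition state central. It expected a single stage, with no intermediate on the way.

Now to the calculation and its conventions. The level is B3LYP-D3(BJ)/def2-SVP in the gas phase and the energies are given in electronic energy, unless something else is named; a barrier is counted from the minimum at the reactant end of the path. By bond order is meant the Wiberg bond order in the IAO basis, by charge the IAO charge.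

The atoms to watch are Si9, O5 and C2. 2% into the stretch of the path in which the bonds change, the electronic energy at B3LYP-D3(BJ)/def2-SVP in the gas phase stands at 16.3 kcal/mol above the minimum at the reactant end of the path; Si9-O5 is 2.47 Å long (bond order 0.08), Si9-C2 is 1.95 Å long (0.78).

Where does the transition state lie? The transition state lies at 50% of the stretch of the path in which the bonds change. The blind forecast that the transition state would be central holds: the two forming and breaking bonds have made 53% of their change in bond order at the transition state, on average: by that measure (under 40% early, over 60% late) it is central; where it lies on the way, in per cent of the stretch, is another measure.

Do Si9-O5 and Si9-C2 change together or one after the other? The blind forecast that Si9-O5 would change before Si9-C2 along the path stays open: the calculation does not settle it. Si9-O5 reaches half of its change at 51% of the stretch of the path in which the bonds change, and Si9-C2 reaches half of its change at 46% of that stretch.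

How high is the barrier? The calculation gives a barrier of 32.6 kcal/mol in electronic energy above the minimum at the reactant end of the path at ωB97M-V/def2-TZVP//B3LYP-D3(BJ)/def2-SVP in the gas phase. Beside it stands a barrier of 36.6 kcal/mol in electronic energy above the minimum at the reactant end of the path at B3LYP-D3(BJ)/def2-SVP in the gas phase. The blind forecast of 32.0 kcal/mol for the barrier in electronic energy above the minimum at the reactant end of the path at B3LYP-D3(BJ)/def2-SVP in the gas phase lies 4.6 kcal/mol under the calculated value.

On the shape of the profile, the blind forecast that the path would run in one stage holds: the path has a single stage.

Back to Si9, with its partners O5 and C2. 100% into the stretch of the path in which the bonds change, the electronic energy at B3LYP-D3(BJ)/def2-SVP in the gas phase stands at 13.2 kcal/mol above the minimum at the reactant end of the path; Si9-O5 is 1.76 Å long (bond order 0.69), Si9-C2 is 2.83 Å long (0.02). At 100% of that stretch the path is not yet at its end: the energy there lies 22.9 kcal/mol above the minimum at the product end of the path. The step has a -9.7 kcal/mol reaction energy in electronic energy between the minima at the two ends of the path at B3LYP-D3(BJ)/def2-SVP in the gas phase.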